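At the saddle point of `Fc1ccc(/[CH:4]=[S+:8]/[O-:7])cc1.C[C:3]#[C:9]Br>>C[C:3]1=[C:9](Br)[O:7][S:8][C@H:4]1c1ccc(F)cc1` the reacting atoms form a ring of five atoms: C4, S8, O7, C9 and C3. I read the two partners one at a time. In `[O-:7]/[S+:8]=[CH:4]/c1ccc(F)cc1` the carbon C4 carries one hydrogen and a fluorophenyl ring, with the fluorine para to C4, and C4 is joined to S8 by a double bond. O7 is attached to S8 by a single bond as drawn, with a formal minus charge on O7 and a formal plus charge on S8. The three atoms C4, S8 and O7 stand in a row, and the two ends of that row, C4 and O7, are the atoms that take up new bonds. In `C[C:3]#[C:9]Br` the alkyne carbons are C3, which bears the methyl group, and C9, which bears the bromine. The two ends of this triple bond carry different groups, so the partners can meet in two orientations. The drawn product has C4 on the methyl end and O7 on the bromine end.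

Now I follow the atoms into `C[C:3]1=[C:9](Br)[O:7][S:8][C@H:4]1c1ccc(F)cc1`. C4-C3 forms, and O7-C9 forms in the same step. C4-S8 drops to a single bond, and C3-C9 drops to a double bond. The product ring as drawn has five members, in the sequence C3, C9, O7, S8, C4. S8 now sits between O7 and C4, and neither S8 nor O7 carries a formal charge. The bromine stays on C9 and the methyl group stays on C3. C4 is now a stereocentre, bearing its hydrogen, the fluorophenyl ring, S8 and C3. Every atom of both partners ends up in the product, so this is a plain addition. The question now is how high the saddle point of this step lies.

Energies are electronic, at B3LYP-D3(BJ)/def2-SVP; the barrier is counted from the complex of the two partners; each number in a solvent rests on single points at the gas-phase geometries and is set against the gas phase; 0.5 kcal/mol or less counts as about the same. For this ring closure the calculation finds a barrier of 18.1 kcal/mol in the gas phase. In the conductor-like model acetonitrile raises the barrier by 1.3 kcal/mol and toluene raises it by 0.7 kcal/mol. In SMD acetonitrile raises the barrier by 0.5 kcal/mol and toluene raises it by 0.1 kcal/mol: both count as about the same as in the gas phase. The two continuum models part most for acetonitrile: SMD gives a barrier 0.8 kcal/mol lower than the conductor-like model. By charge is meant the IAO charge. The labelled atoms are, as drawn, C4, S8 and O7 of the sulfur-bearing partner and C3 and C9 of the alkyne; at them C4-C3 and O7-C9 form, C4-S8 drops to a single bond and C3-C9 drops to a double bond. The labelled atoms bear 0.41 e less charge, whatever its sign, at the transition state than at the reactant end of the path. Of every 100 steps computed alike whose labelled atoms bear over 0.10 e less charge, signs aside, at the transition state, acetonitrile in the conductor-like model lowers the barrier in 31, leaves it about the same in 35 and raises it in 34: this step is one of the 34 with the higher barrier; in SMD acetonitrile leaves this step's barrier about the same. A basis as small as def2-SVP describes oxidised sulfur poorly. This step's gas-phase barrier is better taken from ωB97M-V/def2-TZVP, which on the same geometries gives 25.7 kcal/mol.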